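`O=C1CC[N+:6](=[CH2:1])[N-:3]1.C/[N:5]=[CH:7]/CC(F)F`

Five atoms make up the ring in which the bonds change, C1, N6 and N3 of one molecule and N5 and C7 of the other, and the whole step reads `O=C1CC[N+:6](=[CH2:1])[N-:3]1.C/[N:5]=[CH:7]/CC(F)F>>C[N:5]1[N:3]2C(=O)CC[N:6]2[CH2:1][C@H:7]1CC(F)F`. The step drawn here, read from left to right, is a 1,3-dipolar cycloaddition of an azomethine imine to an imine. This way round is one of two ways in which these two partners could add; calculation alone does not settle which way such partners take in an experiment. Partner A is `[CH2:1]=[N+:6]1CCC(=O)[N-:3]1`, which bears C1, N3 and N6, and partner B is `C/[N:5]=[CH:7]/CC(F)F`, which bears N5 and C7.

Take partner A from the drawing. C1 bears two hydrogens and no other group, and it is doubly bonded to the positively charged N6. N6 is joined to the negatively charged N3, and both nitrogens belong to a five-membered ring with the carbonyl group on N3. In partner B, N5 bears a methyl group and is doubly bonded to C7, which bears a difluoroethyl chain. Two bonds form, C1-C7 and N3-N5. C1-N6 drops to a single bond, and C7-N5 drops to a single bond. The product, `C[N:5]1[C@H:7](CC(F)F)[CH2:1][N:6]2CCC(=O)[N:3]21`, has two five-membered rings that share N3 and N6.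

By bond order is meant the Wiberg bond order in the IAO basis, by charge the IAO charge. Which of the two new bonds has come further at the saddle point? Which partner gives electrons to the other? What does it cost to bend each partner into shape, how high is the climb, and where does the step end?

The saddle point examined here is the exo one. The optimised structure has lengths of 1.95 Å for C1-C7 and 2.26 Å for N3-N5 at the transition state. For comparison, the path ends with a C1-C7 distance of 1.55 Å at the product end of the path and an N3-N5 distance of 1.38 Å. In terms of bonding, the saddle point shows a C1-C7 bond order of 0.53 at the transition state and an N3-N5 bond order of 0.28. At the transition state, N3-N5 is less advanced than C1-C7. As a share of the way, C1-C7 stands at 54% of its change in bond order at the transition state, while N3-N5 stands at 27% of its change in bond order. The remaining three bonds of the ring show a C1-N6 bond order of 1.26, a C7-N5 bond order of 1.44 and an N6-N3 bond order of 1.28. Along the path as a whole, the saddle point is central. The motion across the saddle comes with a single imaginary frequency of 473i cm-1, and in that motion C1-C7 makes up 87% of the stretching of the two forming bonds in the imaginary mode.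

Now the flow of electrons: partner A has given up 0.12 e of charge at the transition state, and partner B has taken up 0.12 e of charge at the transition state.

Next, the energy. What follows is electronic energy at B3LYP-D3(BJ)/def2-SVP in the gas phase, with each barrier counted from the complex of the two partners, wherever nothing else is named. On the cost of bending, the electronic distortion energy of partner B at B3LYP-D3(BJ)/def2-SVP in the gas phase, 15.2 kcal/mol, is smaller than that of partner A, 17.9 kcal/mol. Set against that cost is an electronic interaction energy of -21.6 kcal/mol between the two distorted partners at the transition state at B3LYP-D3(BJ)/def2-SVP in the gas phase. The climb comes out as a 20.5 kcal/mol barrier at B3LYP-D3(BJ)/def2-SVP in the gas phase, in electronic energy, above the complex of the two partners. The step ends with a -9.0 kcal/mol reaction energy at B3LYP-D3(BJ)/def2-SVP in the gas phase, in electronic energy, between the minima at the two ends of the path.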